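`C/[C-:8]=C(\N)[N+:6](N)(N)[CH3:1]`

What does it do to this methyl migration if one group on N6 is amino in one reaction and methyl in the other?

Start with what stays the same. In both reactions C8 carries a methyl group and a formal negative charge, and it is doubly bonded to a carbon that also holds an amino group and N6. N6 has a formal positive charge and holds the methyl carbon C1. Both reactions make the same change: C1 moves from N6 to C8, in which C1-N6 breaks and C1-C8 forms in the same step. The amino member goes from `C/[C-:8]=C(\N)[N+:6]([CH3:1])(N)N` to `CC(C)=C(N)N(N)N`, the methyl member from `C/[C-]=C(\N)[N+](C)(C)N` to `CC(C)=C(N)N(C)N`.

The change sits on N6 itself, the atom that loses a bond. N6 carries C1 and an amino group in both members, and its third substituent is an amino group in one and a methyl group in the other. What does that swap do to the barrier? What does it do to the transition state? And where does each step end?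

What follows is electronic energy at ωB97M-V/def2-TZVP on geometries from B3LYP-D3(BJ)/def2-SVP in the gas phase wherever nothing else is named, with each barrier counted from the minimum at the reactant end of the path. The calculation gives a barrier for the amino member of 44.4 kcal/mol in electronic energy above the minimum at the reactant end of the path at ωB97M-V/def2-TZVP//B3LYP-D3(BJ)/def2-SVP in the gas phase. Beside it stands a barrier for the methyl member of 45.4 kcal/mol in electronic energy above the minimum at the reactant end of the path at ωB97M-V/def2-TZVP//B3LYP-D3(BJ)/def2-SVP in the gas phase. Set side by side, the barrier in electronic energy above the minimum at the reactant end of the path at ωB97M-V/def2-TZVP//B3LYP-D3(BJ)/def2-SVP in the gas phase of the amino member lies 1.1 kcal/mol below that of the methyl member.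

Now the transition state of each member. The group stands on N6, and the next bond to ask about is C1-N6: how long is it at the saddle point, and how far has its bond order moved? Then comes C1-C8, with the same two questions. By bond order is meant the Wiberg bond order in the IAO basis, at B3LYP-D3(BJ)/def2-SVP. For these two bonds, the two members are about the same in the C1-C8 distance, the C1-N6 distance, the share of its change in bond order that C1-C8 has made and the share of its change in bond order that C1-N6 has made, all at the transition state. Along the path, the transition state is central in both members.

Where does each step end? In the calculation, the reaction energy in electronic energy between the minima at the two ends of the path at ωB97M-V/def2-TZVP//B3LYP-D3(BJ)/def2-SVP in the gas phase for the methyl member, -62.7 kcal/mol, and that for the amino member, -62.4 kcal/mol, are about the same.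

A further pair of barriers comes from the method that produced the geometries. For that pair, the computed values start with a barrier for the amino member of 39.8 kcal/mol in electronic energy above the minimum at the reactant end of the path at B3LYP-D3(BJ)/def2-SVP in the gas phase. Its partner is a barrier for the methyl member of 40.7 kcal/mol in electronic energy above the minimum at the reactant end of the path at B3LYP-D3(BJ)/def2-SVP in the gas phase.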